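I look at what sits on the reacting atoms in `c1ccc(C[C@H:9]([CH2:1][CH:3]=[CH2:2])[CH:7]=[CH2:5])cc1>>c1ccc(C/[CH:9]=[CH:7]\[CH2:5][CH2:2][CH:3]=[CH2:1])cc1`. C9 carries the benzyl group and one hydrogen. C1 is a methylene group between C9 and C3. C2 and C5 are bare methylene ends. I commit to the drawn changes: C2-C5 forms and C1-C9 breaks. C3-C1 rises to a double bond, and so does C9-C7. C2-C3 drops to a single bond, and so does C7-C5.

The step drawn here, read from left to right, is a Cope rearrangement.

Now the height of the climb. The forecaster reasoned that the unsubstituted ends should lend no speed to the step. It reasoned that the cis alkene would put the benzyl group pseudo-axial in the chair. It argued that this should cost more than the unsubstituted parent.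

Then the end of the path. The forecaster judged that the new disubstituted internal alkene should make the step downhill. It reasoned that the cis geometry would forfeit part of that gain. It expected a net release of energy.

I need an energy now. What follows is electronic energy at ωB97M-V/def2-TZVP on geometries from B3LYP-D3(BJ)/def2-SVP in the gas phase, with each barrier counted from the reactant at its lowest located minimum, wherever nothing else is named. The saddle point stands at a 39.4 kcal/mol barrier at ωB97M-V/def2-TZVP//B3LYP-D3(BJ)/def2-SVP in the gas phase, in electronic energy, above the reactant at its lowest located minimum. The blind forecast of 35.0 kcal/mol for the barrier in electronic energy above the reactant at its lowest located minimum at ωB97M-V/def2-TZVP//B3LYP-D3(BJ)/def2-SVP in the gas phase lies 4.4 kcal/mol under the calculated value.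

I walk through the kinds of energy. Zero-point energy is the vibrational energy that a molecule keeps even in its lowest state. With it I have a 39.0 kcal/mol barrier at ωB97M-V/def2-TZVP//B3LYP-D3(BJ)/def2-SVP in the gas phase, in electronic energy with zero-point energy, above the reactant at its lowest located minimum. Enthalpy comes next, with a 38.2 kcal/mol barrier at ωB97M-V/def2-TZVP//B3LYP-D3(BJ)/def2-SVP in the gas phase, in enthalpy, above the reactant at its lowest located minimum. For free energy I write down a 40.3 kcal/mol barrier at ωB97M-V/def2-TZVP//B3LYP-D3(BJ)/def2-SVP in the gas phase, in free energy (harmonic, 1 atm), above the reactant at its lowest located minimum. Treating the low modes gives a 39.9 kcal/mol barrier at ωB97M-V/def2-TZVP//B3LYP-D3(BJ)/def2-SVP in the gas phase, in free energy (low modes after Grimme, 1 atm), above the reactant at its lowest located minimum. I switch the standard state and note a 40.3 kcal/mol barrier at ωB97M-V/def2-TZVP//B3LYP-D3(BJ)/def2-SVP in the gas phase, in free energy (harmonic, 1 M), above the reactant at its lowest located minimum. The low-mode treatment there gives a 39.9 kcal/mol barrier at ωB97M-V/def2-TZVP//B3LYP-D3(BJ)/def2-SVP in the gas phase, in free energy (low modes after Grimme, 1 M), above the reactant at its lowest located minimum.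

I keep the geometries and change the level. The barrier in electronic energy above the reactant at its lowest located minimum in the gas phase, always with the saddle point and the minima on both sides as optimised at B3LYP-D3(BJ)/def2-SVP, comes to 33.1 kcal/mol at B3LYP-D3(BJ)/def2-SVP, 37.0 kcal/mol at M06-2X/def2-TZVP, 39.4 kcal/mol at ωB97X-D/def2-SVP, 39.5 kcal/mol at ωB97X-D/def2-TZVP and 39.4 kcal/mol at ωB97M-V/def2-TZVP. I set each against the geometry's own level. From B3LYP-D3(BJ)/def2-SVP to M06-2X/def2-TZVP//B3LYP-D3(BJ)/def2-SVP the barrier, counted from the reactant at its lowest located minimum, rises by 3.9 kcal/mol; both barriers are in electronic energy in the gas phase. Next, from B3LYP-D3(BJ)/def2-SVP to ωB97X-D/def2-SVP//B3LYP-D3(BJ)/def2-SVP the barrier, counted from the reactant at its lowest located minimum, rises by 6.3 kcal/mol; both barriers are in electronic energy in the gas phase. Then, from B3LYP-D3(BJ)/def2-SVP to ωB97X-D/def2-TZVP//B3LYP-D3(BJ)/def2-SVP the barrier, counted from the reactant at its lowest located minimum, rises by 6.4 kcal/mol; both barriers are in electronic energy in the gas phase.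

The continuum media come last. Going from the gas phase to a conductor-like polarizable continuum model of acetonitrile at B3LYP-D3(BJ)/def2-SVP, in electronic energy, moves the barrier, counted from the reactant at its lowest located minimum, by 0.0 kcal/mol: the two values count as about the same. Next, going from the gas phase to the SMD (solvation model based on density) continuum model of acetonitrile at B3LYP-D3(BJ)/def2-SVP, in electronic energy, moves the barrier, counted from the reactant at its lowest located minimum, by 0.3 kcal/mol: the two values count as about the same. I turn to the other solvent. Going from the gas phase to a conductor-like polarizable continuum model of toluene at B3LYP-D3(BJ)/def2-SVP, in electronic energy, moves the barrier, counted from the reactant at its lowest located minimum, by 0.0 kcal/mol: the two values count as about the same. Then, going from the gas phase to the SMD (solvation model based on density) continuum model of toluene at B3LYP-D3(BJ)/def2-SVP, in electronic energy, moves the barrier, counted from the reactant at its lowest located minimum, by 0.3 kcal/mol: the two values count as about the same.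

Where does the step lead? The path ends at a reaction energy of -2.0 kcal/mol at ωB97M-V/def2-TZVP//B3LYP-D3(BJ)/def2-SVP in the gas phase, in electronic energy, between the minima at the two ends of the path. I also note a reaction energy of -2.8 kcal/mol at B3LYP-D3(BJ)/def2-SVP in the gas phase, in electronic energy, between the minima at the two ends of the path. The calculation has a reaction energy of -0.2 kcal/mol at ωB97M-V/def2-TZVP//B3LYP-D3(BJ)/def2-SVP in the gas phase, in electronic energy, between the reactant and the product, each at its lowest located minimum. The blind forecast of -2.5 kcal/mol for the reaction energy in electronic energy between the reactant and the product, each at its lowest located minimum at ωB97M-V/def2-TZVP//B3LYP-D3(BJ)/def2-SVP in the gas phase lies 2.3 kcal/mol under the calculated value.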